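`C[C:6]1=[CH:3][CH2:11][C:10](c2cccc(F)c2)=[CH:7][CH2:5]1`

Which bonds change in the step drawn here, and how high is its barrier? A methyl group sits on C6 and a phenyl group with fluorine at its meta position sits on C10 of the reactant `C[C:6]1=[CH:3][CH2:11][C:10](c2cccc(F)c2)=[CH:7][CH2:5]1`, and the products as drawn are `C[c:6]1[cH:3][cH:11][c:10](-c2cccc(F)c2)[cH:7][cH:5]1` and `[H][H]`. The step drawn here, read from left to right, is a loss of dihydrogen from a cyclohexa-1,4-diene to an arene. The reactant has one ring of six carbons, running C6, C3, C11, C10, C7, C5 and back to C6. Two ring bonds are drawn double, C3-C6 and C7-C10. C3 and C7 each carry one hydrogen and no other group. C11 and C5 are the two ring methylene carbons, and they stand para to each other. C11 lies between C3 and C10, next to the carbon with the fluorophenyl group. C5 lies between C6 and C7, next to the carbon with the methyl group. Each methylene carbon carries two hydrogens and no substituent: of the pair on C11, the one that leaves is H11, and of the pair on C5, it is H5. Two bonds break, H11-C11 and C5-H5. One bond forms, H11-H5, between hydrogens drawn on two different ring carbons. The four ring bonds drawn single in the reactant, C11-C3, C11-C10, C6-C5 and C5-C7, gain double-bond character. C3-C6 and C7-C10 come down in order from double. New in `C[c:6]1[cH:3][cH:11][c:10](-c2cccc(F)c2)[cH:7][cH:5]1` is the arene ring, with the methyl group para to the fluorophenyl group and with C11 and C5 each bearing one hydrogen. Barriers from the reactant at its lowest located minimum, in electronic energy, in the gas phase, on geometries optimised at B3LYP-D3(BJ)/def2-SVP. Between M06-2X/def2-TZVP and ωB97M-V/def2-TZVP this step's barrier moves by -0.9 kcal/mol: from 51.0 kcal/mol to 50.1 kcal/mol. Eight of ten of the 73 steps of its class computed alike show a move between -0.9 kcal/mol and -0.4 kcal/mol, with a median of -0.7 kcal/mol: this step lies at the lower edge of that span. Add the class's median to a barrier at M06-2X/def2-TZVP: in eight of ten or more of these steps the sum lay within 0.3 kcal/mol of the barrier at ωB97M-V/def2-TZVP; on a next step of the class allow for as much. This step's own sum, 50.3 kcal/mol, misses its barrier at ωB97M-V/def2-TZVP by 0.2 kcal/mol: within the allowance; taken as it is, the barrier at M06-2X/def2-TZVP misses that at ωB97M-V/def2-TZVP by 0.9 kcal/mol; this step is one of the 73 steps counted.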